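The question is how high the barrier lies and what the transition state looks like in the step `C/[CH:9]=[CH:6]\[CH:5]=[CH2:8].Clc1ccccc1[CH:7]=[O:2]>>C[C@H:9]1[CH:6]=[CH:5][CH2:8][C@@H:7](c2ccccc2Cl)[O:2]1`.

At first sight the forecaster thought that the carbon-oxygen double bond of the aldehyde would add across the two ends of the conjugated chain in one uneven motion. As drawn, from left to right, this step is a hetero-Diels-Alder reaction of a diene with a heterodienophile. Partner A is `[CH2:8]=[CH:5]/[CH:6]=[CH:9]\C`, which bears C5, C6, C8 and C9, and partner B is `[O:2]=[CH:7]c1ccccc1Cl`, which bears O2 and C7.

The structures can be read as drawn. C8 and C9 are the two ends of the chain, and C5 and C6 are its inner carbons. C8 is the unsubstituted end, and C9 carries the methyl group. C7 and O2 are the two atoms of the carbonyl group, and C7 carries the benzene ring with its chlorine in the ortho position. Two bonds form: C8-C7 and C9-O2. The drawn product is a six-membered ring of C9, C6, C5, C8, C7 and O2. In that ring C5-C6 rises to a double bond, while C8-C5, C6-C9 and C7-O2 each drop to a single bond.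

The forecaster reasoned that the polarity of the carbonyl would fix the uneven timing. It expected the carbonyl carbon C7 to be the electrophilic end, so that C8 would reach it first. The forecaster argued that O2 would lag because it would be reaching the methyl-bearing carbon C9. It expected the C8-C7 contact to be short at the transition state, and it expected the C9-O2 contact to stay long. The forecaster judged that the transition state would be central in spite of that unevenness. The forecaster reasoned that the methyl group on C9 would push the barrier up. With no catalyst or Lewis acid in the step, the barrier should stand above that of an ordinary activated alkene partner.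

Now to the calculation. The reacting atoms form a ring of six atoms at the transition state, and the path is exo. The saddle point of the step has a single imaginary frequency of 516i cm-1. Its geometry carries a C8-C7 distance of 2.12 Å at the transition state, and the forecast of 2.05 Å for C8-C7 was 0.07 Å too short, which counts as a hit. The other forming contact has a C9-O2 distance of 2.00 Å, and the forecast of 2.55 Å for C9-O2 was 0.55 Å too long. The path ends with a C8-C7 distance of 1.54 Å at the product end of the path and a C9-O2 distance of 1.42 Å. Of the stretching of the two forming bonds in the imaginary mode, C8-C7 makes up 55%, and of the stretching of the two forming bonds in the imaginary mode, C9-O2 makes up 45%.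

By bond order is meant the Wiberg bond order in the IAO basis, by charge the IAO charge, at B3LYP-D3(BJ)/def2-SVP. In these terms the two new bonds have reached C8-C7 with a bond order of 0.43 at the transition state and C9-O2 with a bond order of 0.36. The chain of four carbons then shows C5-C6 with a bond order of 1.45, C8-C5 with a bond order of 1.41 and C6-C9 with a bond order of 1.39. The carbonyl group shows C7-O2 with a bond order of 1.42. C8-C7 has covered 43% of the way to its product bond order, and C9-O2 has covered 38% of the way to its product bond order. The two forming bonds have made 41% of their change in bond order on average. On where the saddle point lies along the path, the blind forecast that the transition state would be central holds: the transition state is central. Along the path the bonds change in one stage, and along the path C8-C7 and C9-O2 change together.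

The orbitals of the separate molecules come next. Partner A has the HOMO of partner A at -6.3 eV at B3LYP-D3(BJ)/def2-SVP and the LUMO of partner A at -0.8 eV at B3LYP-D3(BJ)/def2-SVP. Partner B has the HOMO of partner B at -7.2 eV at B3LYP-D3(BJ)/def2-SVP and the LUMO of partner B at -2.2 eV at B3LYP-D3(BJ)/def2-SVP. The gap from the HOMO of partner B to the LUMO of partner A at B3LYP-D3(BJ)/def2-SVP, 6.4 eV, is larger than the gap from the HOMO of partner A to the LUMO of partner B at B3LYP-D3(BJ)/def2-SVP, 4.1 eV.

The energies enter from here on. The level is B3LYP-D3(BJ)/def2-TZVP//B3LYP-D3(BJ)/def2-SVP in the gas phase, the energies are given in electronic energy and a barrier is counted from the separated molecules, unless something else is named. Each molecule pays a price to take up its shape at the saddle point. The electronic distortion energy of partner B at B3LYP-D3(BJ)/def2-SVP in the gas phase, 11.5 kcal/mol, is smaller than that of partner A, 32.4 kcal/mol. The 32.4 kcal/mol of electronic energy to distort partner A, the 11.5 kcal/mol of electronic energy to distort partner B and the electronic interaction energy of -21.2 kcal/mol between them add up to the barrier of 22.7 kcal/mol in electronic energy above the separated molecules at B3LYP-D3(BJ)/def2-SVP in the gas phase. The step as a whole comes with a reaction energy that comes to -19.8 kcal/mol between the separate, relaxed molecules of the two sides, in electronic energy at B3LYP-D3(BJ)/def2-TZVP//B3LYP-D3(BJ)/def2-SVP in the gas phase. A continuum medium enters next: the barrier, counted from the separated molecules, rises by 1.1 kcal/mol on the way from the gas phase into the SMD (solvation model based on density) continuum model of acetonitrile, at B3LYP-D3(BJ)/def2-SVP, in electronic energy. The same kind of model gives a second case: the barrier, counted from the separated molecules, rises by 1.2 kcal/mol on the way from the gas phase into the SMD (solvation model based on density) continuum model of toluene, at B3LYP-D3(BJ)/def2-SVP, in electronic energy.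

Last comes the height of the barrier itself. With the saddle point and the minima on both sides kept as optimised at B3LYP-D3(BJ)/def2-SVP, the barrier in electronic energy above the separated molecules in the gas phase comes to 22.7 kcal/mol at B3LYP-D3(BJ)/def2-SVP, 22.1 kcal/mol at B3LYP-D3(BJ)/6-31G(d), 28.4 kcal/mol at M06-2X/def2-TZVP, 28.6 kcal/mol at ωB97X-D/6-311+G(d,p) and 26.4 kcal/mol at B3LYP-D3(BJ)/def2-TZVP; the blind forecast of 30.0 kcal/mol for the barrier in electronic energy above the separated molecules at B3LYP-D3(BJ)/def2-TZVP//B3LYP-D3(BJ)/def2-SVP in the gas phase was 3.6 kcal/mol too high. With the geometries unchanged, a better level, ωB97M-V/def2-TZVP, gives this step a barrier of 28.5 kcal/mol and a reaction energy of -29.1 kcal/mol.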